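Start with the two molecules as drawn. In `C[Si](C)(C)[CH:6]=[N+:4]=[N-:8]` the carbon C6 carries a trimethylsilyl group and one hydrogen, and it is joined to N4, which bears the formal positive charge; N8 at the end of the chain bears the formal negative charge. In `N#C[C:5]#[C:3]C#N` the two alkyne carbons C5 and C3 each carry a cyano group, so the two ends of the alkyne are alike. The product is `C[Si](C)(C)[C@H:6]1[N:4]=[N:8][C:3](C#N)=[C:5]1C#N`, a ring of five atoms as drawn, with the silyl group still on C6 and the two cyano groups side by side on C5 and C3.

To get there, C6-C5 forms and N8-C3 forms. The bond C6-N4 drops to a single bond, and the triple bond C5-C3 is drawn as a double bond in the product. At the saddle point the reacting atoms form a ring of five atoms. The saddle point and the minima on both sides were optimised at B3LYP-D3(BJ)/def2-SVP; the other two levels are single points on those structures.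

A barrier quoted for a step like this always belongs to some level. How high is the barrier at the level of the geometries? What does going to each of the other two levels do to it?

On conventions, what follows is electronic energy at B3LYP-D3(BJ)/def2-SVP in the gas phase wherever nothing else is named, with each barrier counted from the separated molecules.

The shifts come before the barriers. Set against B3LYP-D3(BJ)/def2-SVP, M06-2X/def2-TZVP//B3LYP-D3(BJ)/def2-SVP raises the barrier, counted from the separated molecules, by 4.5 kcal/mol, both in electronic energy in the gas phase. For the remaining level, set against B3LYP-D3(BJ)/def2-SVP, ωB97X-D/def2-TZVP//B3LYP-D3(BJ)/def2-SVP raises the barrier, counted from the separated molecules, by 5.1 kcal/mol, both in electronic energy in the gas phase.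

Now the barriers themselves, in the same order. For the approach of C6 to C5 and of N8 to C3, the calculation finds a barrier in electronic energy above the separated molecules at B3LYP-D3(BJ)/def2-SVP in the gas phase that comes to 3.4 kcal/mol. The single point that comes next gives a barrier in electronic energy above the separated molecules at M06-2X/def2-TZVP//B3LYP-D3(BJ)/def2-SVP in the gas phase that comes to 8.0 kcal/mol. The remaining single point has a barrier in electronic energy above the separated molecules at ωB97X-D/def2-TZVP//B3LYP-D3(BJ)/def2-SVP in the gas phase that comes to 8.5 kcal/mol.

What is the energy of the whole step, from the two separate molecules to the ring product? The optimised structures give a reaction energy of -55.9 kcal/mol in electronic energy between the separate, relaxed molecules of the two sides at B3LYP-D3(BJ)/def2-SVP in the gas phase. Next stands a reaction energy of -56.4 kcal/mol in electronic energy between the separate, relaxed molecules of the two sides at M06-2X/def2-TZVP//B3LYP-D3(BJ)/def2-SVP in the gas phase. The series closes with a reaction energy of -58.9 kcal/mol in electronic energy between the separate, relaxed molecules of the two sides at ωB97X-D/def2-TZVP//B3LYP-D3(BJ)/def2-SVP in the gas phase.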